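Here is your molecule: `C(C[N:2]1[CH2:1][CH2:6][CH2:4][CH2:3][CH2:5]1)=C(c1ccccc1)c1ccccc1`. Begin at the far end, where a pair of phenyl rings share one alkene carbon. Cross the double bond to the other alkene carbon, step onto a methylene group, and you arrive at N2, the ring nitrogen. The source of both geometries and energies is a neural network potential named OrbMol v2. From N2 you walk around the ring through C1, C6, C4, C3 and C5, then back to N2. Every ring carbon carries only hydrogens, and the whole side chain hangs on N2, opposite C4. The motion is a piperidine ring passing out of its chair. The drawing leaves you some questions. Which forms does the ring settle into? The ring begins as a chair and finishes as a boat-like form. How deep is the puckering at each point? The ring's puckering amplitude is 0.53 Å in the chair, 0.53 Å at the transition state and 0.70 Å in the boat-like form. And what happens at N2? The sum of the three bond angles at N2 is about 345° in the chair, 343° at the saddle and about 345° in the boat-like form. The potential aims to copy ωB97M-V/def2-TZVPD. Now, what does the motion cost you? Counting starts at the first minimum, in gas-phase electronic energy. The ring has to cross a barrier of 9.8 kcal/mol. The barrier comes from a single starting conformer. And where does it finish? The end lies 5.0 kcal/mol above the start. From there the ring faces a return barrier of 4.8 kcal/mol. Other ways out of this chair, and the other chair, were not computed.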